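Bonds to make and break in `[CH:7]#[N+:8][O-:9].C[N:4]=[CH2:3]>>C[N:4]1[CH:7]=[N:8][O:9][CH2:3]1`: make C7-N4 and O9-C3, break none outright. The step drawn here, read from left to right, is a 1,3-dipolar cycloaddition of a nitrile oxide to an imine.

Left partner first, the nitrile oxide `[CH:7]#[N+:8][O-:9]`. It is a chain of three heavy atoms: C7, N8, O9. As drawn, C7 bears one hydrogen and is triple-bonded to N8, N8 carries a formal plus charge, and O9, singly bonded to N8, carries a formal minus charge. That one hydrogen is the whole of what this partner has beyond the chain.

Then the imine `[CH2:3]=[N:4]C`. C3 is a methylene end, double-bonded to N4, and N4 bears a methyl group. Two hydrogens on C3 and one methyl group on N4: that is all that sits at its two reacting atoms.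

Now the pairing, worth keeping straight. The two ends of the chain are the atoms that gain a neighbour: the carbon end, C7, bonds to the imine nitrogen, N4, and the oxygen end, O9, bonds to the imine carbon, C3. N8, in the middle of the chain, gets no new partner. C7-N8 is a triple bond in the drawn reactant and a double bond in the drawn product. N4-C3 drops to a single bond. N8-O9 is drawn single on both sides. At the saddle point the reacting atoms form a ring of five atoms.

The product `C[N:4]1[CH:7]=[N:8][O:9][CH2:3]1` is a neutral five-membered ring holding the new bonds C7-N4 and O9-C3, with N8 and O9 now free of formal charge. N4 now bears three single bonds, one of them to the methyl group, and C7 still bears its hydrogen.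

Both barriers count from the separated molecules, at B3LYP-D3(BJ)/def2-SVP, with geometries and harmonic frequencies of that level, as ideal gases at 298.15 K and 1 atm each; in this class two molecules meet at the saddle point. A Gibbs free energy of activation adds to the electronic barrier the changes in zero-point energy, thermal enthalpy and, times minus the temperature, entropy. This reaction's barrier: 9.5 kcal/mol in electronic energy, 21.1 kcal/mol in free energy; the correction is +11.6 kcal/mol. Two molecules become one unit at the saddle point, so free motion turns into vibration: the entropy term alone comes to +11.0 kcal/mol. In the 57 reactions counted for this class the median correction is +13.4 kcal/mol, four in five from +11.7 kcal/mol to +14.5 kcal/mol; here it lies under that range. Adding 13.4 kcal/mol to the electronic barrier of each of these reactions gave the one in free energy to within 1.7 kcal/mol in at least four cases in five: the margin to keep. 9.5 kcal/mol plus 13.4 kcal/mol makes 22.9 kcal/mol; computed: 21.1 kcal/mol; the gap, 1.8 kcal/mol, lies outside the margin.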